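The bonds to be made and broken are those of the reaction as drawn, `COC[C@@]1(C(=O)OC)C[C@@H:4]2[CH:9]=[CH:5][C@H:7]1[N:3]=[N:8]2>>COC[C@@]1(C(=O)OC)C[CH:4]=[CH:9][CH:5]=[CH:7]1.[N:8]#[N:3]`. As drawn, from left to right, this step is a retro-Diels-Alder loss of dinitrogen from the bicyclic adduct of an azine and an alkene. On the left stands one bicyclic molecule; on the right stand two molecules, a monocyclic diene and dinitrogen. C4-N8 and N3-C7 are gone on the product side, and these are the two bonds that break. No new bond joins atoms that are unbonded on the left. C4 and C7 are the bridgeheads of the reactant, and three two-atom links join them: N3 and N8, doubly bonded to each other; C9 and C5, also doubly bonded to each other; and a pair of saturated carbons. Each ring of the bicycle is six-membered. C4 carries one hydrogen and is bonded to N8, to C9 and to a methylene carbon. C7 carries one hydrogen and is bonded to N3, to C5 and to the unlabelled carbon that bears a methoxymethyl group and a methyl ester group. As drawn, C4 and C7 are stereocentres in the reactant and alkene carbons in the diene. N8-N3 is a double bond in the reactant and a triple bond in dinitrogen. C5-C9 drops to a single bond. C4-C9 rises to a double bond, and C7-C5 rises to a double bond. In the diene, C4, C9, C5 and C7 form an unbroken chain, with the methylene carbon on C4 and the substituted carbon on C7. Both levels are run on one set of geometries, from B3LYP-D3(BJ)/def2-SVP; reaction energies are differences between the separate, relaxed molecules of the two sides; all energies are electronic energies in the gas phase. At M06-2X/def2-TZVP this step's reaction energy is -40.0 kcal/mol; at ωB97M-V/def2-TZVP it is -37.9 kcal/mol: the reaction energy shifts by +2.1 kcal/mol. For this class (538 counted steps), the median shift is +2.1 kcal/mol and eight of ten fall between +1.8 kcal/mol and +2.5 kcal/mol; among those counted, this step lies inside that span. For a further step of this class, the estimate of the reaction energy at ωB97M-V/def2-TZVP is the value at M06-2X/def2-TZVP plus 2.1 kcal/mol, give or take 0.4 kcal/mol, as far as that span reaches from the median; it is the shift's spread that the margin measures: how near either level comes to the true value is another matter. Worked on this step, -40.0 kcal/mol plus 2.1 kcal/mol makes -37.9 kcal/mol: the value at ωB97M-V/def2-TZVP, to the tenth.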